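Take the structures as drawn and ask which groups sit on the reacting atoms: `CCC(=O)[C:9]1=[CH:2][C@H:3](C)[O:1][C:4](=O)[CH2:6]1>>CCC(=O)[C:9](/[CH:2]=[CH:3]\C)=[CH2:6].O=[C:4]=[O:1]`. As drawn, from left to right, this step is a retro-hetero-Diels-Alder loss of carbon dioxide from a 3,6-dihydro-2-pyranone to a diene.

Now go round the reactant with me. What is it? A six-membered ring of five carbons and one oxygen. What does C9 carry? A propanoyl group, attached through its carbonyl carbon, so the side chain is an ethyl ketone. C9 is joined by the ring's double bond to C2, which bears one hydrogen. C3, the neighbour of C2, is a stereocentre with one hydrogen and a methyl group, and it is bonded to the ring oxygen O1. O1 is bonded to C4, the carbonyl carbon of the ester group. C6, a methylene carbon, links C4 to C9.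

Which bonds have to change? Two bonds break, C6-C4 and C3-O1, and these two flank O1-C4, so that unit leaves the ring. O1-C4 rises to a double bond, which gives carbon dioxide, with C4 now bearing two oxygens. What happens in the carbon chain that stays behind? C6-C9 rises to a double bond, C2-C3 rises to a double bond, and C9-C2 drops to a single bond. The new molecule is an open-chain diene: C6 is now a methylene end, C9 keeps the propanoyl group, and across C2-C3 the methyl group and C9 are drawn cis.

Gas phase, electronic energies, barriers from the reactant at its lowest located minimum; the geometries come from B3LYP-D3(BJ)/def2-SVP. 45.7 kcal/mol at B3LYP-D3(BJ)/def2-SVP, 52.2 kcal/mol at ωB97M-V/def2-TZVP: this step's barrier moves by +6.5 kcal/mol between the two. Among the 476 steps of its class computed alike the median move is +5.8 kcal/mol; between +4.9 kcal/mol and +7.3 kcal/mol lie eight of ten: this step lies inside that span. In eight of ten or more of these steps the class's median, added to the barrier at B3LYP-D3(BJ)/def2-SVP, gave the barrier at ωB97M-V/def2-TZVP to within 1.5 kcal/mol: on a next step of the class computed alike allow for that much. This step's own sum, 51.5 kcal/mol, misses its barrier at ωB97M-V/def2-TZVP by 0.7 kcal/mol: within the allowance.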